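A: Take `COc1ccc([C:6]2=[CH:2][CH2:9][S:5](=O)(=O)[CH2:3]2)cc1>>COc1ccc([C:6]([CH:2]=[CH2:9])=[CH2:3])cc1.O=[S:5]=O`. The left side is a five-membered ring of four carbons and one sulfur: C6, C2, C9, S5 and C3. S5 bears two doubly bonded oxygens. C6 carries the para-methoxyphenyl group and is doubly bonded to C2, which carries one hydrogen. C9 and C3 are both methylene groups, each joined to S5; C9 is also joined to C2, and C3 to C6.

B: So the aryl group stands on one end of the ring's double bond, and the sulfur stands one atom away from C6 through C3. What has to happen to reach the right side?

A: C9-S5 breaks and C3-S5 breaks. S5 leaves with its two oxygens as `O=[S:5]=O`. Two bonds break, both at S5, and no bond forms between atoms that were apart on the left.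

B: What remains of the ring?

A: A chain of four carbons: C3, C6, C2 and C9. C9-C2 rises to a double bond, C6-C3 rises to a double bond, and C2-C6 drops to a single bond. The result is the diene `C=CC(=C)c1ccc(OC)cc1`.

B: Does any hydrogen move?

A: None does. C2 keeps its one hydrogen, while C9 and C3 keep two each and end up as the two methylene ends of the diene. One molecule on the left gives two on the right, and the methoxy group and the aryl ring are drawn the same on both sides.

B: Then the question is how high the saddle point between the ring and these two molecules stands.

A: No structure was relaxed in a solvent: each number there rests on single points at the gas-phase geometries and is set against the gas phase; energies are electronic, at B3LYP-D3(BJ)/def2-SVP, the barrier counted from the minimum at the reactant end of the path; 0.5 kcal/mol or less counts as about the same.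

B: For the loss of S5 from the ring, the calculation gives a barrier of 20.1 kcal/mol in the gas phase.

A: The conductor-like model raises the barrier by 1.2 kcal/mol in acetonitrile and raises it by 0.7 kcal/mol in toluene.

B: The two oxygens on S5 are drawn doubly bonded on both sides of the arrow.

A: SMD raises the barrier by 1.5 kcal/mol in acetonitrile and raises it by 0.9 kcal/mol in toluene.

B: Which of the two continuum models is used, the conductor-like one or SMD, moves the barrier by no more than 0.5 kcal/mol for either solvent.

A: Charges are IAO charges.

B: The labelled atoms are the five ring atoms as drawn, C6, C2, C9, C3 and S5; at them C9-S5 and C3-S5 break, C9-C2 and C6-C3 rise to double bonds, and C2-C6 drops to a single bond.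

A: Signs aside, the labelled atoms bear 0.60 e less charge at the transition state than at the reactant end of the path.

B: Take 100 steps computed alike whose labelled atoms bear over 0.10 e less charge, signs aside, at the transition state: acetonitrile in the conductor-like model lowers the barrier in 31 of them, leaves it about the same in 36 and raises it in 33; this step is among the 33 with the higher barrier; in SMD acetonitrile raises this step's barrier. On the same geometries the more reliable ωB97M-V/def2-TZVP gives this step a gas-phase barrier of 34.2 kcal/mol.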